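`CC(=O)[NH:8][CH:2]=[CH2:9]`

The bonds at stake are N8-C9 and C2-C9, in `CC(=O)[NH:8][CH:2]=[CH2:9]>>CC(=O)[N@@H+:8]1[CH2:9][CH-:2]1`. A carbon-nitrogen bond forms and a carbon-carbon double bond becomes a single bond: this pattern the step shares with the other members of its class, steps that start from one molecule, all from a public data set, all recomputed alike. Membership goes by the changing bonds and by which of them share an atom, not by what else the molecule bears; the largest member has 10 non-hydrogen atoms.

The reactant is one neutral molecule, an acetamide with a vinyl group on its nitrogen. N8 is the amide nitrogen: it bears one hydrogen, the acetyl carbon and C2. C2 is the inner carbon of the vinyl group, with one hydrogen, joined to N8 by a single bond and to C9 by the double bond. C9 is the methylene end of that group, with two hydrogens and no bond to nitrogen. Only C2 stands between N8 and C9 in the chain. The acetyl group on N8 has its carbonyl carbon bonded directly to that nitrogen, and this carbon also carries a methyl group and the carbonyl oxygen. N8-C9 is the new bond, and C2-C9 drops to a single bond. The product holds a three-membered ring of N8, C2 and C9, drawn with a formal positive charge on N8, which now bears four bonds, and a formal negative charge on C2, which now bears one hydrogen and two ring bonds.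

Both barriers are electronic energies in the gas phase, counted from the minimum at the reactant end of the path, on geometries from B3LYP-D3(BJ)/def2-SVP. Between B3LYP-D3(BJ)/def2-SVP and ωB97M-V/def2-TZVP this step's barrier moves by -2.1 kcal/mol: from 87.2 kcal/mol to 85.1 kcal/mol. Eight of ten of the 96 steps of its class computed alike show a move between -3.4 kcal/mol and +2.8 kcal/mol, with a median of -0.5 kcal/mol: this step lies inside that span. In the median the class hardly moves, by -0.5 kcal/mol: what matters is the allowance; what carries over to a next step computed alike is the barrier at B3LYP-D3(BJ)/def2-SVP plus the class's median, with an allowance of 3.3 kcal/mol, as an estimate of the barrier at ωB97M-V/def2-TZVP: it held in eight of ten or more of these steps. This step's own barriers, 87.2 kcal/mol at B3LYP-D3(BJ)/def2-SVP and 85.1 kcal/mol at ωB97M-V/def2-TZVP, differ by 2.1 kcal/mol; with the median added the sum reads 86.7 kcal/mol and misses by 1.6 kcal/mol: within the allowance. The 96 steps counted include this step.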